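How high is the barrier for `[C@@H]1(c2ccccc2)[C@H](Oc2ccc(C(=O)c3ccccc3)c(O)c2N1)[N:7](CCC[CH2:3][Br:1])CC(OC)OC>>c1cccc([C@H]2Nc3c(c(ccc3O[C@@H]2[N+:7]2(CC(OC)OC)CCC[CH2:3]2)C(=O)c2ccccc2)O)c1.[Br-:1]`, and how long are N7-C3 and C3-Br1 in the transition state?

The forecaster reasoned that two neutral ends would become separated charges, held together only by electrostatic attraction. This is a cyclisation in which an amine expels bromide from its own chain. N7-C3 forms and C3-Br1 breaks. The drawn product carries a five-membered ring and a formal positive charge, with bromide as the anion beside it.

The forecaster expected a transition state that was late and strongly polarized. It reasoned that bromide would carry much of a negative charge there. The forecaster thought the closure of a five-membered ring would be favourable, even though the tether should bend the attack away from a straight line. The forecaster judged that an unhindered primary C3 would help. The nitrogen should be the demanding end, since it would carry a ring carbon and the branched dimethyl acetal arm. The forecaster argued that the adjacent ring oxygen might draw electron density from that nitrogen. The forecaster concluded that the barrier should sit below those of comparable reactions between two molecules, because this closure would happen within one molecule. It reasoned that charge separation and the demands of the nitrogen would add to the cost. The forecaster expected C3-Br1 to be stretched well beyond its normal length. It expected N7-C3 to be fairly short.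

The source of energies and coordinates is a neural network potential named OrbMol v2. The scale is gas-phase electronic energy, from the starting minimum, where nothing else is named. In the calculation this step carries a 3.7 kcal/mol reaction energy between the path's two minima, where the products stay together as an ion pair. The computation yields a 27.8 kcal/mol barrier. The blind guess of 26.0 kcal/mol for the barrier lies 1.8 kcal/mol under the calculated value. The path was traced from a single initial conformer.

Now the saddle point itself. GFN2-xTB supplied the Wiberg bond orders. The two changing bonds appear there as C3-Br1 with a bond order of 0.51 in the transition state, beside N7-C3 with a bond order of 0.36.

Next come the lengths, with the bond that breaks. The reactant has a C3-Br1 length of 1.96 Å in the path's first minimum, and the saddle point shows a C3-Br1 separation of 2.55 Å at the transition state. The forecast of 2.55 Å for C3-Br1 is exactly the calculated value.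

Then N7-C3, the bond that forms. The product has N7-C3 measuring 1.52 Å at the path's product end, and the optimised saddle point has N7-C3 at 1.98 Å in the transition state. The forecast of 2.05 Å for N7-C3 is 0.07 Å longer than the calculated value. The potential was trained to match ωB97M-V with def2-TZVPD. The reaction energy is uphill only because nothing solvates the ions in the gas phase: in a polar solvent such a ring closure runs downhill, to the ammonium salt.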